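How high is the barrier of this step, and what does its transition state look like?

Begin with what the forecaster could see: the drawn structures, the bonds that change, the level, the medium and the question. It could see no number of the calculation, and you and I will hold those back for a moment too. The step as drawn is `CS(=O)(=O)n1[cH:6][cH:8][cH:1][cH:9]1.C1CC([CH:5]=[O:2])C1>>CS(=O)(=O)N1[C@H:6]2[CH:8]=[CH:1][C@@H:9]1[O:2][C@H:5]2C1CCC1`.

As drawn, from left to right, this step is a hetero-Diels-Alder reaction of a diene with a heterodienophile.

Partner A is `CS(=O)(=O)n1[cH:6][cH:8][cH:1][cH:9]1`, which bears C1, C6, C8 and C9, and partner B is `[O:2]=[CH:5]C1CCC1`, which bears O2 and C5.

Read the drawing slowly. In partner A the ring nitrogen carries the sulfonyl group and is bonded to C6 and C9, and C8 and C1 link those two carbons through the rest of the five-membered ring. In partner B, C5 is double-bonded to O2 and carries the cyclobutyl group. Two bonds form, C6-C5 and C9-O2, so O2 and C5 bridge the old ring. In the product C8-C1 rises to a double bond, while C6-C8, C1-C9 and C5-O2 each drop to a single bond.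

Now follow the forecaster's thinking. The forecaster reasoned that the ring would resist, since breaking up its delocalization should cost energy. It argued that the sulfonyl group on nitrogen would weaken that delocalization and make the ring usable as a diene. The forecaster expected no strong donor-acceptor pairing from an unactivated aldehyde. The forecaster judged that the step would be roughly thermoneutral or uphill, and it reasoned that the transition state should therefore lie late. The forecaster assumed that the two forming bonds would differ in nature. It expected C9-O2 to be somewhat more advanced and shorter at the saddle, with C6-C5 still fairly long. The forecaster inferred its value for the barrier from the lost delocalization, the unactivated aldehyde and the entropic cost.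

Now let us open the calculation. The transition state in question is the exo one, and its reacting atoms form a ring of six atoms. Take the geometry of the carbon-carbon bond to begin with. The optimised saddle point has C6-C5 at 1.76 Å at the transition state.

The forecast of 2.15 Å for C6-C5 came out 0.39 Å too long.

Turn to the carbon-oxygen bond, where the same structure has C9-O2 at 2.00 Å.

The forecast of 2.00 Å for C9-O2 came out exactly right, which counts as a hit.

For comparison, the calculation ends the path with C6-C5 at 1.58 Å at the product end of the path and C9-O2 at 1.46 Å.

Lengths are one measure, and bonding is another. For the bonding at the saddle point, bond orders are Wiberg bond orders in the IAO basis and charges are IAO charges, at B3LYP-D3(BJ)/def2-SVP. The two new bonds show a bond order of 0.71 for C6-C5 at the transition state and a bond order of 0.41 for C9-O2. Around the old ring the computed structure has a bond order of 1.69 for C8-C1, a bond order of 1.10 for C6-C8 and a bond order of 1.19 for C1-C9. The bond of the aldehyde group comes with a bond order of 1.23 for C5-O2.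

From those values we can place the saddle point on the way from one side to the other. C6-C5 stands at 75% of its change in bond order, and C9-O2 stands at 45% of its change in bond order. The forecast that C9-O2 would be the shorter and more advanced bond does not hold: C6-C5 leads on both counts. On average the two forming bonds stand at 60% of their change in bond order.

The blind forecast that the transition state would be late holds: the saddle point is late.

As for the shape of the path, along the path the bonds change in one stage.

The charges come next, atom by atom. The aldehyde carbon goes with C5 with a charge of 0.28 e at the reactant end of the path and C5 with a charge of 0.11 e at the transition state. Its oxygen partner has O2 with a charge of -0.40 e at the reactant end of the path and O2 with a charge of -0.53 e at the transition state. At the ring carbon that receives this oxygen, the calculation has C9 with a charge of -0.09 e at the reactant end of the path and C9 with a charge of 0.08 e at the transition state.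

We have reached the energies, so we must fix how to read them: unless the sentence names something else, read every energy as enthalpy at PBE0-D3(BJ)/def2-TZVP on geometries from B3LYP-D3(BJ)/def2-SVP in the gas phase and every barrier as measured from the separated molecules. One useful step is to split the climb into the cost of bending each partner and the return from their contact. The 42.7 kcal/mol of electronic energy to distort partner A, the 29.6 kcal/mol of electronic energy to distort partner B and the electronic interaction energy of -45.6 kcal/mol between them add up to the barrier of 26.7 kcal/mol in electronic energy above the separated molecules at B3LYP-D3(BJ)/def2-SVP in the gas phase. The electronic distortion energy of partner B at B3LYP-D3(BJ)/def2-SVP in the gas phase, 29.6 kcal/mol, is smaller than that of partner A, 42.7 kcal/mol.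

That leaves the question you opened with, the height of the saddle point itself. In the calculation, the barrier in enthalpy above the separated molecules in the gas phase, always with the saddle point and the minima on both sides as optimised at B3LYP-D3(BJ)/def2-SVP, comes to 27.8 kcal/mol at B3LYP-D3(BJ)/def2-SVP, 36.9 kcal/mol at B3LYP/6-31G(d), 30.6 kcal/mol at M06-2X/6-311+G(d,p), 30.8 kcal/mol at ωB97M-V/def2-TZVP and 28.5 kcal/mol at PBE0-D3(BJ)/def2-TZVP.

The blind forecast of 30.0 kcal/mol for the barrier in enthalpy above the separated molecules at PBE0-D3(BJ)/def2-TZVP//B3LYP-D3(BJ)/def2-SVP in the gas phase came out 1.5 kcal/mol too high, which counts as a hit.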